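Let us begin at the board with the step as drawn: `C[CH2:2][S:9][S@:5](c1ccccc1Cl)=[O:4]>>C[CH:2]=[S:9].Clc1ccccc1[S:5][OH:4]`. C2 carries a methyl group and H2, and S9 links C2 to S5. S5 bears O4 and a phenyl ring with a chlorine ortho to the sulfur. Reading across the arrow, H2-O4 forms, H2-C2 breaks and S9-S5 breaks. C2-S9 rises to a double bond, and S5-O4 drops to a single bond. At the transition state, C2, S9, S5, O4 and H2 form a ring of five atoms.

The step drawn here, read from left to right, is a syn elimination of a thiosulfinate over five centres, giving a thiocarbonyl compound and a sulfenic acid.

What should we make of this from the structures alone? The forecaster reasoned that the sulfinyl oxygen would be a strong internal base. It reasoned that the sulfur-sulfur bond would be weak and polarized. Both features should keep the barrier down. For the whole step, the forecaster reasoned that a sulfur-sulfur bond and a carbon-hydrogen bond would be traded for an oxygen-hydrogen bond and a carbon-sulfur pi bond. It thought that this pi bond would be weak and that strong sulfur-oxygen double bond character would be lost. The fragmentation should therefore be endothermic in electronic energy.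

Before any number goes up, we settle that unless something else is named, an energy here is an electronic energy at ωB97M-V/def2-TZVP on geometries from B3LYP-D3(BJ)/def2-SVP in the gas phase and a barrier is counted from the reactant at its lowest located minimum. How high is the saddle point? The calculation finds a 28.2 kcal/mol barrier in electronic energy above the reactant at its lowest located minimum at ωB97M-V/def2-TZVP//B3LYP-D3(BJ)/def2-SVP in the gas phase. The blind forecast of 26.0 kcal/mol for the barrier in electronic energy above the reactant at its lowest located minimum at ωB97M-V/def2-TZVP//B3LYP-D3(BJ)/def2-SVP in the gas phase was 2.2 kcal/mol too low.

Now we walk through the kinds of energy, one at a time. With zero-point energy included, we write a 24.4 kcal/mol barrier in electronic energy with zero-point energy above the reactant at its lowest located minimum at ωB97M-V/def2-TZVP//B3LYP-D3(BJ)/def2-SVP in the gas phase. The enthalpy of activation is the enthalpy difference between the saddle point and the reactant, which puts thermal terms and the pressure-volume term on top of the electronic and zero-point energies. On the board that becomes a 24.2 kcal/mol barrier in enthalpy above the reactant at its lowest located minimum at ωB97M-V/def2-TZVP//B3LYP-D3(BJ)/def2-SVP in the gas phase. Free energy is the next entry, as a 24.5 kcal/mol barrier in free energy (harmonic, 1 atm) above the reactant at its lowest located minimum at ωB97M-V/def2-TZVP//B3LYP-D3(BJ)/def2-SVP in the gas phase. The low modes get their own treatment in a 24.5 kcal/mol barrier in free energy (low modes after Grimme, 1 atm) above the reactant at its lowest located minimum at ωB97M-V/def2-TZVP//B3LYP-D3(BJ)/def2-SVP in the gas phase. A new standard state on top brings us to a 24.5 kcal/mol barrier in free energy (low modes after Grimme, 1 M) above the reactant at its lowest located minimum at ωB97M-V/def2-TZVP//B3LYP-D3(BJ)/def2-SVP in the gas phase.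

Let us keep the geometries and vary the method. Side by side, on the geometries optimised at B3LYP-D3(BJ)/def2-SVP, the saddle point's and those of the minima on both sides, the barrier in electronic energy above the reactant at its lowest located minimum in the gas phase comes to 17.4 kcal/mol at B3LYP-D3(BJ)/def2-SVP, 21.1 kcal/mol at M06-2X/6-311+G(d,p), 26.1 kcal/mol at M06-2X/def2-TZVP, 28.7 kcal/mol at ωB97X-D/def2-TZVP and 28.2 kcal/mol at ωB97M-V/def2-TZVP. Taking the comparisons in turn, set against B3LYP-D3(BJ)/def2-SVP, M06-2X/6-311+G(d,p)//B3LYP-D3(BJ)/def2-SVP raises the barrier, counted from the reactant at its lowest located minimum, by 3.7 kcal/mol; both barriers are in electronic energy in the gas phase. Next on the board, set against B3LYP-D3(BJ)/def2-SVP, M06-2X/def2-TZVP//B3LYP-D3(BJ)/def2-SVP raises the barrier, counted from the reactant at its lowest located minimum, by 8.7 kcal/mol; both barriers are in electronic energy in the gas phase. The third comparison reads across in the same way: set against B3LYP-D3(BJ)/def2-SVP, ωB97X-D/def2-TZVP//B3LYP-D3(BJ)/def2-SVP raises the barrier, counted from the reactant at its lowest located minimum, by 11.3 kcal/mol; both barriers are in electronic energy in the gas phase.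

We bring in a surrounding medium at the end, and the barrier, counted from the reactant at its lowest located minimum, moves by 0.9 kcal/mol on the way from the gas phase into a conductor-like polarizable continuum model of acetonitrile, at B3LYP-D3(BJ)/def2-SVP, in electronic energy: the two values count as about the same. A second model of that medium tells us that the barrier, counted from the reactant at its lowest located minimum, moves by 0.3 kcal/mol on the way from the gas phase into the SMD (solvation model based on density) continuum model of acetonitrile, at B3LYP-D3(BJ)/def2-SVP, in electronic energy: the two values count as about the same. We then swap the medium, and the barrier, counted from the reactant at its lowest located minimum, moves by 0.5 kcal/mol on the way from the gas phase into a conductor-like polarizable continuum model of toluene, at B3LYP-D3(BJ)/def2-SVP, in electronic energy: the two values count as about the same. Its second model adds that the barrier, counted from the reactant at its lowest located minimum, moves by 0.1 kcal/mol on the way from the gas phase into the SMD (solvation model based on density) continuum model of toluene, at B3LYP-D3(BJ)/def2-SVP, in electronic energy: the two values count as about the same.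

Where does the step lead? We note a reaction energy of 1.9 kcal/mol in electronic energy between the minima at the two ends of the path at B3LYP-D3(BJ)/def2-SVP in the gas phase. We also note a reaction energy of 10.6 kcal/mol in electronic energy between the minima at the two ends of the path at ωB97M-V/def2-TZVP//B3LYP-D3(BJ)/def2-SVP in the gas phase. The calculation adds a reaction energy of 18.7 kcal/mol in electronic energy between the separate, relaxed molecules of the two sides at ωB97M-V/def2-TZVP//B3LYP-D3(BJ)/def2-SVP in the gas phase. The blind forecast of 11.0 kcal/mol for the reaction energy in electronic energy between the separate, relaxed molecules of the two sides at ωB97M-V/def2-TZVP//B3LYP-D3(BJ)/def2-SVP in the gas phase was 7.7 kcal/mol too low.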